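A: In `CO[C:3]1=[N:7][C@@H:4](c2c(F)c(F)c(F)c(F)c2F)[CH2:9]1>>CO[C:3](/[N:7]=[CH:4]/c1c(F)c(F)c(F)c(F)c1F)=[CH2:9]`, C4-C9 breaks. C3-N7 drops to a single bond, while C9-C3 and N7-C4 each rise to a double bond.

B: Does any new connection appear between atoms that were apart?

A: None in the drawing. The reactant has a four-membered ring of C3, N7, C4 and C9. One ring bond goes and the other three stay, each with a new drawn order, so the ring opens into a chain. The methoxy group remains on C3 and the pentafluorophenyl group remains on C4.

As drawn, from left to right, this step is a four-electron ring opening of a 1-azetine.

B: Where was the saddle point located?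

A: The saddle point and the minima on both sides were optimised at B3LYP-D3(BJ)/def2-SVP. Every other level in this comparison is a single point on those structures.

B: Then two things are open. How high is the barrier at each level, and on which side of zero does the reaction energy come out?

A: Begin at the level of the optimisation. Energies are given in electronic energy at B3LYP-D3(BJ)/def2-SVP in the gas phase, unless something else is named, and a barrier is counted from the reactant at its lowest located minimum. The calculation gives a 31.9 kcal/mol barrier in electronic energy above the reactant at its lowest located minimum at B3LYP-D3(BJ)/def2-SVP in the gas phase. Between the two sides stands a reaction energy of -2.2 kcal/mol in electronic energy between the separate, relaxed molecules of the two sides at B3LYP-D3(BJ)/def2-SVP in the gas phase.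

B: Take the closest name, B3LYP/def2-SVP. What comes out there?

A: Its single point yields a 31.7 kcal/mol barrier in electronic energy above the reactant at its lowest located minimum at B3LYP/def2-SVP//B3LYP-D3(BJ)/def2-SVP in the gas phase. For the two sides it yields a reaction energy of -2.9 kcal/mol in electronic energy between the separate, relaxed molecules of the two sides at B3LYP/def2-SVP//B3LYP-D3(BJ)/def2-SVP in the gas phase. Going from B3LYP-D3(BJ)/def2-SVP to B3LYP/def2-SVP//B3LYP-D3(BJ)/def2-SVP, in electronic energy in the gas phase, moves the barrier, counted from the reactant at its lowest located minimum, by 0.2 kcal/mol, which counts as about the same.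

B: Now a different name on the small basis set, PBE0-D3(BJ)/def2-SVP. How high is the saddle point?

A: This single point comes out at a 35.6 kcal/mol barrier in electronic energy above the reactant at its lowest located minimum at PBE0-D3(BJ)/def2-SVP//B3LYP-D3(BJ)/def2-SVP in the gas phase. The two sides stand at a reaction energy of 3.5 kcal/mol in electronic energy between the separate, relaxed molecules of the two sides at PBE0-D3(BJ)/def2-SVP//B3LYP-D3(BJ)/def2-SVP in the gas phase. Going from B3LYP-D3(BJ)/def2-SVP to PBE0-D3(BJ)/def2-SVP//B3LYP-D3(BJ)/def2-SVP, in electronic energy in the gas phase, raises the barrier, counted from the reactant at its lowest located minimum, by 3.7 kcal/mol.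

B: And with the basis set changed, at PBE0-D3(BJ)/def2-TZVP?

A: The calculation there has a 34.5 kcal/mol barrier in electronic energy above the reactant at its lowest located minimum at PBE0-D3(BJ)/def2-TZVP//B3LYP-D3(BJ)/def2-SVP in the gas phase. Its figure for the two sides is a reaction energy of 3.3 kcal/mol in electronic energy between the separate, relaxed molecules of the two sides at PBE0-D3(BJ)/def2-TZVP//B3LYP-D3(BJ)/def2-SVP in the gas phase. Going from B3LYP-D3(BJ)/def2-SVP to PBE0-D3(BJ)/def2-TZVP//B3LYP-D3(BJ)/def2-SVP, in electronic energy in the gas phase, raises the barrier, counted from the reactant at its lowest located minimum, by 2.6 kcal/mol.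

B: One name remains, ωB97M-V/def2-TZVP. What are its two numbers?

A: For the saddle point it returns a 37.3 kcal/mol barrier in electronic energy above the reactant at its lowest located minimum at ωB97M-V/def2-TZVP//B3LYP-D3(BJ)/def2-SVP in the gas phase. For the two sides it returns a reaction energy of 4.9 kcal/mol in electronic energy between the separate, relaxed molecules of the two sides at ωB97M-V/def2-TZVP//B3LYP-D3(BJ)/def2-SVP in the gas phase. Going from B3LYP-D3(BJ)/def2-SVP to ωB97M-V/def2-TZVP//B3LYP-D3(BJ)/def2-SVP, in electronic energy in the gas phase, raises the barrier, counted from the reactant at its lowest located minimum, by 5.4 kcal/mol.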